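Student: how do I judge how high the barrier of this shift is, and where its transition state lies?

The problem as it is set: take the reaction `N#C[CH2:8][C:3](=[CH2:6])[NH2:4]>>N#C[CH2:8][CH2:6][C-:3]=[NH2+:4]`. How high is the barrier above the reactant, and is the transition state early, central or late? The RGD1 data set reports no path followed from this saddle point at a DFT level; it assigned the saddle point to this reaction with a trained classifier. The saddle point and the energies are the set's: electronic energies at B3LYP-D3/TZVP in the gas phase, each side as the set optimised it. Ours, at B3LYP-D3(BJ)/def2-SVP on the set's geometries, are the bond orders (Wiberg, IAO basis) and the IAO charges.

Begin with the drawn structures. In the reactant, C8 carries the cyano group and is bonded to C3, which also bears the amino nitrogen N4 and the methylene carbon C6. In the product, C8 is bonded to C6. C8-C3 breaks and C8-C6 forms, and the three reacting atoms make a ring of three atoms at the transition state.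

The forecaster reasoned that the product is a carbene supported by the lone pair on N4. It should nonetheless lie high above the reactant, the forecaster thought. The forecaster argued that the return of a carbon group to such a centre would be costly as well. The cyano group was expected to ease the shift a little, and the forecaster inferred the forward barrier from these contributions. For the geometry, the forecaster expected both partial bonds to be stretched. The forecaster reasoned that an energy-raising step should have a product-like transition state, so that C8-C6 would be the shorter contact and C8-C3 the longer one.

Now the energies. The calculation finds a barrier of 79.2 kcal/mol above the reactant. The blind forecast of 90.0 kcal/mol for the barrier was 10.8 kcal/mol too high. The two sides differ by a reaction energy that comes to 33.5 kcal/mol. For the way back there is a reverse barrier above the product that comes to 45.7 kcal/mol.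

Next the three-atom ring. The optimised saddle point has C8-C6 at 2.09 Å and C8-C3 at 2.05 Å at the transition state. On the forming bond: the forecast of 1.80 Å for C8-C6 was 0.29 Å too short. As for the breaking one, the forecast of 2.05 Å for C8-C3 was exactly right, which counts as a hit.

What remains is the position, which the bond orders address: the two forming and breaking bonds have made 53% of their change in bond order on average, and the saddle point is central.

Answer: a barrier of 79.2 kcal/mol above the reactant at B3LYP-D3/TZVP; a central transition state.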